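The bonds to make and break in `c1cncc([C:2]#[N+:1][N-:6][C:10]2=[C:4]([CH3:8])CCC2)c1>>c1cncc(/[CH:2]=[N:1]/[N:6]=[C:10]2/CCC[C:4]2=[CH2:8])c1` are H8-C2, which forms, and H8-C8, which breaks. On the left of that arrow you have `CC1=C([N-][N+]#Cc2cccnc2)CCC1`, and on the right you have `C=C1CCC/C1=N/N=C/c1cccnc1`. The step drawn here, read from left to right, is a [1,6] shift of hydrogen from a methyl group, cis to the dipole on the far carbon of the vinyl group, to the nitrile carbon of an N-vinyl nitrile imine, giving an azine. This shift is one of two rival steps of this nitrile imine, and this calculation does not show it to beat the other, ring closure to a 4H-pyrazole.

Where does H8 start? It starts on C8, the carbon of a methyl group attached at C4 of a five-membered carbon ring. Where does it end up? On C2, which carries a pyridine ring through that ring's beta carbon and, on the left, holds a triple bond to N1. How many atoms does the chain between those two carbons hold, counting both ends? Six: C8, C4, C10, N6, N1 and C2. On the left side, N1 bears the formal plus charge and N6 the formal minus charge, and the ring's double bond joins C4 to C10.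

Now walk along that chain from the carbon that gives up H8. C8-C4 rises to a double bond, and C8 becomes a methylene end outside the ring. C4-C10 drops to a single bond. C10-N6 rises to a double bond. The triple bond N1-C2 becomes a double bond, and C2 now carries the former H8. What has become of the charges? The right side has no formal charges at all, and you can read N1 and N6 there as neutral nitrogens of the azine.

Throughout this class one molecule becomes another; for both reaction energies the reactant side's energy is taken off the product side's: a difference between the reactant and the product, each at its lowest located minimum; everything here is at B3LYP-D3(BJ)/def2-SVP in the gas phase, the geometries and harmonic frequencies too; ideal gases, 1 atm for each species, 298.15 K: so the free energies are defined; the entropy term is the step's change of entropy times minus the temperature, and entropy that is lost gives that term a plus sign. In electronic energy the reaction energy is -21.4 kcal/mol, in free energy -19.1 kcal/mol: this step's correction comes to +2.3 kcal/mol. Of this correction +0.2 kcal/mol is zero-point energy and thermal enthalpy and +2.1 kcal/mol the entropy term. Leaving the class aside and counting all 17,607 computed steps in which one molecule becomes another, none larger than 26 non-hydrogen atoms, the middle one of the corrections is +0.1 kcal/mol; four in five stay between -1.6 kcal/mol and +3.1 kcal/mol; for any such step of a class not counted here the rule by the count of molecules lets the electronic reaction energy stand as the estimate; margin 3.0 kcal/mol. The 99 steps counted for this class have their median correction at +1.4 kcal/mol, and four in five of the corrections lie between +0.6 kcal/mol and +2.5 kcal/mol; the step told here stands inside that range. With the class known, add 1.4 kcal/mol to a further step's electronic reaction energy to get the one in free energy, with a margin of 1.1 kcal/mol (that range's widest reach from the median: at least four in five of the counted corrections are inside that margin); the margins told here describe the correction's spread, not the reaction energy's accuracy; a class whose margin is over half of its median (1.1 kcal/mol on 1.4 kcal/mol) settles the correction's sign in four cases of five and leaves its size between +0.6 kcal/mol and +2.5 kcal/mol: the sign carries over, the amount does not. Worked on this step, the rule by the count of molecules keeps -21.4 kcal/mol; the calculation has -19.1 kcal/mol; the two lie 2.3 kcal/mol apart, inside the count's margin of 3.0 kcal/mol. The class's rule on this step: -21.4 kcal/mol plus 1.4 kcal/mol gives -20.0 kcal/mol, which lies 0.9 kcal/mol from the computed -19.1 kcal/mol, inside the class's margin of 1.1 kcal/mol; here the class's rule comes nearer. With the geometries unchanged, a better level, ωB97M-V/def2-TZVP, gives this step an electronic reaction energy of -29.3 kcal/mol.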